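`COc1cccc(-c2ccc[c:4]([C:7](=O)[N:5]=[N+:6]=[N-:1])c2)c1`

A: The bonds to settle are C4-N5, C4-C7 and N5-N6, all in `COc1cccc(-c2ccc[c:4]([C:7](=O)[N:5]=[N+:6]=[N-:1])c2)c1>>COc1cccc(-c2ccc[c:4]([N:5]=[C:7]=O)c2)c1.[N:6]#[N:1]`. C4-N5 forms, C4-C7 breaks and N5-N6 breaks.

B: Where do those atoms sit in the drawing?

A: C4 is a carbon of the ring without the methoxy group. C7 is the carbonyl carbon on C4, and N5 starts the chain of N5, N6 and N1 on C7. The drawing puts a formal plus on N6 and a formal minus on N1. On the right, N5 stands between C4 and C7 in `COc1cccc(-c2cccc(N=C=O)c2)c1`, and N6 and N1 leave as `N#N`.

B: So C7-N5 rises to a double bond as well?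

A: Yes, as drawn, and N6-N1 ends as a triple bond. The step drawn here, read from left to right, is a Curtius rearrangement.

B: What is open, then? How high is the saddle point of this one step, and does "the barrier" mean one number or several?

A: Take the plain count: barriers are counted from the reactant at its lowest located minimum; unless something else is named they are given in electronic energy, in the gas phase, at ωB97M-V/def2-TZVP//B3LYP-D3(BJ)/def2-SVP. The calculation finds a barrier of 32.0 kcal/mol in electronic energy above the reactant at its lowest located minimum at ωB97M-V/def2-TZVP//B3LYP-D3(BJ)/def2-SVP in the gas phase.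

B: What does zero-point energy make of that?

A: The saddle point then stands at a barrier of 28.7 kcal/mol in electronic energy with zero-point energy above the reactant at its lowest located minimum at ωB97M-V/def2-TZVP//B3LYP-D3(BJ)/def2-SVP in the gas phase.

B: Enthalpy?

A: Here the computed figure is a barrier of 29.3 kcal/mol in enthalpy above the reactant at its lowest located minimum at ωB97M-V/def2-TZVP//B3LYP-D3(BJ)/def2-SVP in the gas phase.

B: And free energy?

A: With harmonic modes the step has a barrier of 27.3 kcal/mol in free energy (harmonic, 1 atm) above the reactant at its lowest located minimum at ωB97M-V/def2-TZVP//B3LYP-D3(BJ)/def2-SVP in the gas phase. With low modes after Grimme it has a barrier of 27.9 kcal/mol in free energy (low modes after Grimme, 1 atm) above the reactant at its lowest located minimum at ωB97M-V/def2-TZVP//B3LYP-D3(BJ)/def2-SVP in the gas phase.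

B: What part does the standard state play in these numbers?

A: The standard state of a free energy says at which reference pressure or concentration each species is counted. Moving to the molar state, the step has a barrier of 27.3 kcal/mol in free energy (harmonic, 1 M) above the reactant at its lowest located minimum at ωB97M-V/def2-TZVP//B3LYP-D3(BJ)/def2-SVP in the gas phase and a barrier of 27.9 kcal/mol in free energy (low modes after Grimme, 1 M) above the reactant at its lowest located minimum at ωB97M-V/def2-TZVP//B3LYP-D3(BJ)/def2-SVP in the gas phase.

B: Now keep the geometries and change the functional. What comes out?

A: The barrier in electronic energy above the reactant at its lowest located minimum in the gas phase, always with the saddle point and the minima on both sides as optimised at B3LYP-D3(BJ)/def2-SVP, comes to 41.1 kcal/mol at B3LYP-D3(BJ)/def2-SVP, 37.9 kcal/mol at M06-2X/6-31G(d), 43.5 kcal/mol at ωB97X-D/def2-SVP and 32.0 kcal/mol at ωB97M-V/def2-TZVP.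

B: Counted against the geometry's own level?

A: Going from B3LYP-D3(BJ)/def2-SVP to M06-2X/6-31G(d)//B3LYP-D3(BJ)/def2-SVP, in electronic energy in the gas phase, lowers the barrier, counted from the reactant at its lowest located minimum, by 3.2 kcal/mol. Going from B3LYP-D3(BJ)/def2-SVP to ωB97X-D/def2-SVP//B3LYP-D3(BJ)/def2-SVP, in electronic energy in the gas phase, raises the barrier, counted from the reactant at its lowest located minimum, by 2.4 kcal/mol.

B: And the continuum models?

A: Going from the gas phase to a conductor-like polarizable continuum model of acetonitrile at B3LYP-D3(BJ)/def2-SVP, in electronic energy, lowers the barrier, counted from the reactant at its lowest located minimum, by 2.5 kcal/mol. Going from the gas phase to the SMD (solvation model based on density) continuum model of acetonitrile at B3LYP-D3(BJ)/def2-SVP, in electronic energy, lowers the barrier, counted from the reactant at its lowest located minimum, by 1.9 kcal/mol.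

B: The other solvent?

A: Going from the gas phase to a conductor-like polarizable continuum model of toluene at B3LYP-D3(BJ)/def2-SVP, in electronic energy, lowers the barrier, counted from the reactant at its lowest located minimum, by 1.3 kcal/mol. Going from the gas phase to the SMD (solvation model based on density) continuum model of toluene at B3LYP-D3(BJ)/def2-SVP, in electronic energy, moves the barrier, counted from the reactant at its lowest located minimum, by 0.7 kcal/mol, which counts as about the same.

B: Where does the step lead?

A: The path has a -47.2 kcal/mol reaction energy in electronic energy between the minima at the two ends of the path at B3LYP-D3(BJ)/def2-SVP in the gas phase. The step shows a -55.4 kcal/mol reaction energy in electronic energy between the minima at the two ends of the path at ωB97M-V/def2-TZVP//B3LYP-D3(BJ)/def2-SVP in the gas phase.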